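Look at the two molecules before anything else. In `C/[CH:9]=[CH:1]\N` the carbon C1 carries the amino group, and its neighbour across the double bond, C9, carries a methyl group. In `C#[C:2][C:6](C)=O` the carbonyl carbon C6 bears a methyl group and the oxygen, and it is joined to C2, one end of a terminal triple bond. The product is `C#[C:2][CH:9](C)[CH:1](N)[C:6](C)=O`. What must happen to get there? The bond C6-C1 forms, the bond C2-C9 forms, and C6-C2 breaks. The bond C1-C9, drawn double at the start, drops to a single bond. The acetyl group ends on the carbon with the amino group, and the alkynyl group ends on the carbon with the methyl group. The four reacting atoms make a ring of four at the transition state.

What would you say from the structures alone? A forecaster who saw no numbers reasoned from the polarity of the partners. It reasoned that the nitrogen lone pair should push electron density onto C9. It thought that the carbonyl group would draw density away from C2, and so mistook C2 for the electrophilic end of the triple bond, which in this ynone is the terminal carbon. The meeting of C9 and C2 was therefore expected to be the opening event, with C6-C2 expected to give way only afterwards. The forecaster pictured charge building up between these events, so that the path would run in two stages. The forecaster argued that separating charge without a solvent while giving up a carbon-carbon bond should cost more than a plain conjugate addition. The forecaster judged that the transition state would sit midway.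

Now walk along the path with me, and settle the conventions at the start. For the energies, unless something else is named, an energy here is an electronic energy at B3LYP-D3(BJ)/def2-SVP in the gas phase, and a barrier is counted from the complex of the two partners. For the bonds, bond orders are Wiberg bond orders in the IAO basis and charges are IAO charges.

Where do the four atoms stand near the reactant end? Watch the two contacts between the partners and the bond inside the ynone: at 26% of the stretch of the path in which the bonds change the electronic energy at B3LYP-D3(BJ)/def2-SVP in the gas phase is 43.4 kcal/mol above the complex of the two partners, with C6-C1 at 2.00 Å (bond order 0.28), C2-C9 at 2.20 Å (0.10), C6-C2 at 1.50 Å (0.94).

How high is the top? The climb comes out as a 61.2 kcal/mol barrier in electronic energy above the complex of the two partners at B3LYP-D3(BJ)/def2-SVP in the gas phase. The second method, on the same geometries, gives a 61.9 kcal/mol barrier in electronic energy above the complex of the two partners at ωB97M-V/def2-TZVP//B3LYP-D3(BJ)/def2-SVP in the gas phase. On the height, then: the blind forecast of 30.0 kcal/mol for the barrier in electronic energy above the complex of the two partners at B3LYP-D3(BJ)/def2-SVP in the gas phase came out 31.2 kcal/mol too low.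

And where on the path does that top lie? The blind forecast that the transition state would be central holds: judged by how far the bond changes have come, the transition state is central.

Next, look toward the product end and ask what remains of the link between C6 and C2. There, at 96% of the stretch of the path in which the bonds change the electronic energy at B3LYP-D3(BJ)/def2-SVP in the gas phase is 12.0 kcal/mol above the complex of the two partners, with C6-C1 at 1.53 Å (bond order 0.92), C2-C9 at 1.53 Å (0.98), C6-C2 at 2.13 Å (0.11).

Do the bonds change one by one? For the two new bonds, along the path C2-C9 lags behind C6-C1. So the guess that the meeting of C9 and C2 would be the opening event does not hold. For the acetyl carbon and its two partners, along the path C6-C1 changes before C6-C2. That leaves the pair the forecaster spoke of. The blind forecast that C2-C9 would change before C6-C2 along the path stays open: the calculation does not settle it.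

Finally, the number of stages: the forecast that the path would run in two stages does not hold: the path has a single stage.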